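What happens to the reacting atoms of this molecule, and what should I carry from its barrier to a further reaction of its class?

Begin with the drawing, and with the groups that sit on and next to the reacting atoms: `CC(=O)Oc1cc[c:7]([O:8]/[C:1](C)=[N:3]/C)cc1>>CC(=O)Oc1cc[c:7]([N:3](C)[C:1](C)=[O:8])cc1`.

The step drawn here, read from left to right, is a Chapman rearrangement.

On the left stands a single molecule built on a benzene ring with two groups in para positions. One ring carbon, C7, carries O8, and the two ring carbons next to C7 each carry a hydrogen. The ring carbon across from C7 carries an acetoxy group, an acetate ester bound to the ring through an oxygen, and none of the bonds of that group changes in this step. O8 has two single bonds, one to C7 and one to C1. C1 bears a methyl group and is joined to N3 by a double bond. N3 bears a methyl group of its own. The chain from O8 through C1 to N3 is an imidate group with the benzene ring on its oxygen. No atom carries a formal charge on either side of the arrow, and the two molecules are isomers: every atom on the left reappears on the right.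

Four bonds change, all among C7, O8, C1 and N3. C7-N3 forms, a new bond between the ring carbon and the nitrogen. C7-O8 breaks, so the ring carbon loses the oxygen it carried. O8-C1 rises to a double bond, and C1-N3 drops to a single bond. The product `CC(=O)Oc1cc[c:7]([N:3](C)[C:1](C)=[O:8])cc1` is an amide: N3 now bears the ring, and O8 is now the carbonyl oxygen on C1.

Both barriers count from the reactant at its lowest located minimum, at B3LYP-D3(BJ)/def2-SVP in the gas phase, with geometries and harmonic frequencies of that level; in this class one molecule passes through the saddle point.

The energy that vibrations keep at absolute zero, the zero-point energy, differs between starting point and saddle point: that difference is added.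

40.9 kcal/mol in electronic energy, 39.3 kcal/mol with zero-point energy: a correction of -1.6 kcal/mol.

127 reactions of the class are counted: their median correction is -1.7 kcal/mol, and four of five run from -1.9 kcal/mol to -1.4 kcal/mol.

Among these reactions a correction of -1.7 kcal/mol brought the electronic barrier to the one with zero-point energy, within a margin of 0.3 kcal/mol, in at least four cases in five.

Here: 40.9 kcal/mol less 1.7 kcal/mol leaves 39.2 kcal/mol, against 39.3 kcal/mol computed: 0.1 kcal/mol apart, inside the margin.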